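`C[S@@+:8]([CH2-:6])[CH2:7][CH2:3]c1ccco1`

A furan ring sits on C3 and a positively charged sulfur, S8, sits on C7 in the labelled reaction `C[S@@+:8]([CH2-:6])[CH2:7][CH2:3]c1ccco1>>C[S:8][CH3:6].c1coc([CH:3]=[CH2:7])c1`.

The step drawn here, read from left to right, is an alpha',beta elimination of a free sulfonium ylide over five centres, the ylide carbon taking the beta hydrogen, giving an alkene and a sulfide.

The left side is one molecule, `[CH2-:6][S@+:8](C)[CH2:7][CH2:3]c1ccco1`, which is neutral overall and carries two formal charges: plus on S8 and minus on C6, a methylene carbon bonded to that sulfur. S8 is drawn as a stereocentre. C3 is bonded directly to the furan carbon next to the ring oxygen, and H3 is one of the two hydrogens on C3. C6 and C3 lie three bonds apart along the chain: C6 to S8, S8 to C7, C7 to C3.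

The right side is two neutral molecules. The first, `C[S:8][CH3:6]`, is dimethyl sulfide: C6 is now a methyl group, and S8 is an uncharged sulfide sulfur that is no longer a stereocentre. The second, `[CH2:7]=[CH:3]c1ccco1`, is a vinylfuran: the ring bears a vinyl group whose inner carbon is C3, now with one hydrogen, and whose terminal methylene carbon is C7.

The new bond on the product side is H3-C6. The bonds that are gone are H3-C3 and C7-S8, and the second of these is the link between the sulfur and the chain. C3-C7, drawn single on the left, rises to a double bond, which stands directly on the furan ring.

The class is one in which one molecule becomes two; geometries, harmonic frequencies and energies are all computed at B3LYP-D3(BJ)/def2-SVP in the gas phase; the two reaction energies told here are taken between the separate, relaxed molecules of the two sides, as the product side's energy less the reactant side's. This step's reaction energy is -35.6 kcal/mol in electronic energy and -36.9 kcal/mol with zero-point energy: a correction of -1.3 kcal/mol. Every vibration keeps some energy even at absolute zero, its zero-point energy; one molecule ends as two, so some vibrations have turned into free motion, and the product side holds less zero-point energy. Class aside, over 8,144 computed steps in which one molecule becomes two, none larger than 24 non-hydrogen atoms, the corrections centre on a median of -3.8 kcal/mol, with four in five between -5.0 kcal/mol and -2.4 kcal/mol; for any such step of a class not counted here: take 3.8 kcal/mol off its electronic reaction energy; margin 1.4 kcal/mol. For the 50 steps counted in this class alone the correction has a median of -1.2 kcal/mol and spans -1.7 kcal/mol to -1.0 kcal/mol in four cases of five; this step lies inside that range. The reaction energy with zero-point energy of a further step of this class is estimated by its electronic reaction energy less 1.2 kcal/mol, the margin being 0.5 kcal/mol, as far as that range reaches from the median; the margins told here describe the correction's spread, not the reaction energy's accuracy. For this step the count of molecules alone leads to -39.4 kcal/mol, the calculation to -36.9 kcal/mol: a gap of 2.5 kcal/mol, outside the count's margin of 1.4 kcal/mol. With the class's median instead, -35.6 kcal/mol less 1.2 kcal/mol makes -36.8 kcal/mol, 0.1 kcal/mol away from the computed -36.9 kcal/mol, inside the class's margin of 0.5 kcal/mol; here the class's rule comes nearer.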